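Student: When somebody quotes "the barrier" for this ring closure, which number is meant?

Tutor: Start with the structures. In `CS[CH:6]=[C:7]=O` C6 bears a methylthio group and a hydrogen, and C7 is the central carbon that is also doubly bonded to oxygen. In `CO[C:2](OC)=[CH2:1]` C2 bears two methoxy groups, and C1 is a bare methylene end. The product `CO[C:2]1(OC)[C:7](=O)[C@H:6](SC)[CH2:1]1` holds a four-membered ring. C6-C1 forms and C7-C2 forms, while C6-C7 drops to a single bond and C2-C1 drops to a single bond.

The forecaster reasoned that the methoxy groups would make C1 the nucleophilic end and that C7 would be the electrophilic site of its partner. It reasoned that the pairing drawn here would work against this charge match. The barrier should then sit above that of the matched orientation, the forecaster thought, yet below that of an unactivated alkene. For the reaction energy it expected the trade of two pi bonds for two sigma bonds, plus a stable carbonyl, to outweigh the cost of the small ring.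

Now a convention: barriers are counted from the separated molecules; unless something else is named they are given in electronic energy, in the gas phase, at ωB97M-V/def2-TZVP//B3LYP-D3(BJ)/def2-SVP. For this saddle point the calculation finds a 28.8 kcal/mol barrier in electronic energy above the separated molecules at ωB97M-V/def2-TZVP//B3LYP-D3(BJ)/def2-SVP in the gas phase. The blind forecast of 24.0 kcal/mol for the barrier in electronic energy above the separated molecules at ωB97M-V/def2-TZVP//B3LYP-D3(BJ)/def2-SVP in the gas phase came out 4.8 kcal/mol too low. Across the whole step the energy change is a reaction energy of -22.7 kcal/mol in electronic energy between the separate, relaxed molecules of the two sides at ωB97M-V/def2-TZVP//B3LYP-D3(BJ)/def2-SVP in the gas phase. On that quantity, the blind forecast of -32.0 kcal/mol for the reaction energy in electronic energy between the separate, relaxed molecules of the two sides at ωB97M-V/def2-TZVP//B3LYP-D3(BJ)/def2-SVP in the gas phase came out 9.3 kcal/mol too low.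

Next, the kind of energy. With zero-point energy included we have a 30.2 kcal/mol barrier in electronic energy with zero-point energy above the separated molecules at ωB97M-V/def2-TZVP//B3LYP-D3(BJ)/def2-SVP in the gas phase. The enthalpy of activation is the difference in enthalpy between the saddle point and the starting molecules, with thermal terms joined to the electronic and zero-point energy. Here it comes out as a 29.2 kcal/mol barrier in enthalpy above the separated molecules at ωB97M-V/def2-TZVP//B3LYP-D3(BJ)/def2-SVP in the gas phase. The free energy is another matter: a 44.7 kcal/mol barrier in free energy (harmonic, 1 atm) above the separated molecules at ωB97M-V/def2-TZVP//B3LYP-D3(BJ)/def2-SVP in the gas phase. Treating the low modes differently gives a 44.5 kcal/mol barrier in free energy (low modes after Grimme, 1 atm) above the separated molecules at ωB97M-V/def2-TZVP//B3LYP-D3(BJ)/def2-SVP in the gas phase. Changing the standard state as well leaves a 42.6 kcal/mol barrier in free energy (low modes after Grimme, 1 M) above the separated molecules at ωB97M-V/def2-TZVP//B3LYP-D3(BJ)/def2-SVP in the gas phase.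

Then the level of theory: keeping the structures of the saddle point and of the minima on both sides as B3LYP-D3(BJ)/def2-SVP gave them, the barrier in electronic energy above the separated molecules in the gas phase is 20.1 kcal/mol at B3LYP-D3(BJ)/def2-SVP, 18.4 kcal/mol at B3LYP-D3(BJ)/6-31G(d), 25.8 kcal/mol at M06-2X/6-311+G(d,p), 23.2 kcal/mol at M06-2X/6-31G(d) and 28.8 kcal/mol at ωB97M-V/def2-TZVP. Against the geometry's own level, going from B3LYP-D3(BJ)/def2-SVP to M06-2X/6-311+G(d,p)//B3LYP-D3(BJ)/def2-SVP, in electronic energy in the gas phase, raises the barrier, counted from the separated molecules, by 5.8 kcal/mol. Finally the medium: going from the gas phase to the SMD (solvation model based on density) continuum model of acetonitrile at B3LYP-D3(BJ)/def2-SVP, in electronic energy, moves the barrier, counted from the separated molecules, by 0.3 kcal/mol, which counts as about the same, and going from the gas phase to the SMD (solvation model based on density) continuum model of toluene at B3LYP-D3(BJ)/def2-SVP, in electronic energy, moves the barrier, counted from the separated molecules, by 0.1 kcal/mol, which counts as about the same.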